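In `Fc1c(F)c(F)c([C:4]([CH:2]=[C:9]=[O:8])=[O:6])c(F)c1F.C[C:7]#[CH:10]>>C[c:7]1[c:9](=[O:8])[cH:2][c:4](-c2c(F)c(F)c(F)c(F)c2F)[o:6][cH:10]1` the bonds to be made are O6-C10 and C9-C7, and the list of bonds to break is empty.

As drawn, from left to right, this step is a [4+2] cycloaddition of an alpha-oxoketene with an alkyne to a 4H-pyran-4-one.

What are the two molecules? In the ketene, the ketone carbon C4 carries O6 and a pentafluorophenyl group. It is joined through C2, which bears one hydrogen, to the ketene carbon C9, and C9 is doubly bonded to O8. The alkyne is propyne: C7 carries the methyl group, C10 carries the terminal hydrogen, and a triple bond joins the two.

Which atom meets which? The ketone oxygen O6 bonds to the hydrogen-bearing alkyne carbon C10, and the ketene carbon C9 bonds to the methyl-bearing carbon C7. The ketene supplies O6, C4, C2 and C9, propyne supplies C10 and C7, and these six atoms close a six-membered ring with O6 as its one oxygen.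

What becomes of the bonds already present? O6-C4 drops to a single bond. C4-C2 rises to a double bond. C2-C9 drops to a single bond. C10-C7, a triple bond in propyne, is a double bond in the product.

Where does O8 end up? It stands outside the ring as the carbonyl oxygen on C9, whose ring neighbours are C2 and C7.

Each barrier stands above the separated molecules; no structure was relaxed in a solvent model: each such model acts on the gas-phase geometries as they are; barriers are told in electronic energy, at B3LYP-D3(BJ)/def2-SVP. For this step the calculation gives a barrier of 15.6 kcal/mol in the gas phase and of 17.2 kcal/mol in a conductor-like polarizable continuum model of toluene; the shift with the change of medium is +1.6 kcal/mol. Among the steps counted for the class, 277 in all, the shifts centre on a median of +1.4 kcal/mol, with eight of ten inside +0.8 kcal/mol to +1.8 kcal/mol; this step, itself counted, lies within that span. Turning to a further step of this class, its barrier in the gas phase plus 1.4 kcal/mol stands for the one in the conductor-like model of toluene; the margin that goes with the estimate is 0.6 kcal/mol, the farthest that the span runs from its median; that margin is on the change of medium alone. Carried out on this step, the rule gives 15.6 kcal/mol plus 1.4 kcal/mol, that is 17.0 kcal/mol; in the conductor-like model of toluene the calculation finds 17.2 kcal/mol; the gap, 0.2 kcal/mol, lies inside the margin; the barrier in the gas phase, left as it is, lies 1.6 kcal/mol from the value computed in the conductor-like model of toluene. This step's gas-phase barrier is better taken from ωB97M-V/def2-TZVP, which on the same geometries gives 23.4 kcal/mol.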